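`[H]/[N:3]=[CH:7]/[C:6](C)=[CH:9]/N.[CH4:4]`

Which bonds have to be made and broken among C4, C9, N3 and H4? Read them off the reaction as drawn: `[H]/[N:3]=[CH:7]/[C:6](C)=[CH:9]/N.[CH4:4]>>C/[C:6]([CH:9](N)[CH3:4])=[CH:7]/[NH2:3]`. In this step a carbon-carbon bond forms, a hydrogen-nitrogen bond forms, a carbon-hydrogen bond breaks, a carbon-carbon single bond becomes a double bond, a carbon-carbon double bond becomes a single bond and a carbon-nitrogen double bond becomes a single bond; the steps of its class, steps that start from two molecules, taken from a public data set and computed anew, all share this pattern of bonds between the same elements. For the class it counts which bonds change and which of them share an atom, nothing else in the molecules; no member has more than 9 non-hydrogen atoms.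

What are the two molecules? One is methane, with C4 as its carbon and H4 as one of its four hydrogens. The other is an open chain of four reacting atoms. N3 carries one hydrogen and stands in a double bond to C7. C7 carries one hydrogen and a single bond to C6. C6 carries a methyl group and stands in a double bond to C9, and C9 carries one hydrogen and an amino group.

Where does the carbon of methane attach? At C9, the end of the chain that bears the amino group: C4-C9 forms there. And H4? C4-H4 breaks, and at the other end of the chain N3-H4 forms. Between those two ends, C7-N3 drops to a single bond, C7-C6 rises to a double bond and C6-C9 drops to a single bond. At the saddle point the reacting atoms form a ring of six atoms: C4, H4, N3, C7, C6 and C9. In the product, C9 bears a new methyl group, and N3 now bears two hydrogens as a second amino group.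

One level throughout, B3LYP-D3(BJ)/def2-SVP, gas phase, geometries and harmonic frequencies included; in this class two molecules meet at the saddle point; each barrier is taken from the separated molecules. No vibration is ever at rest; what all of them keep at absolute zero is the zero-point energy, and its change enters the barrier. This step's barrier is 42.4 kcal/mol in electronic energy and 42.2 kcal/mol with zero-point energy: a correction of -0.2 kcal/mol. 48 of this class's steps give a median correction of -1.2 kcal/mol; their middle four fifths span -2.0 kcal/mol to -0.3 kcal/mol; the step told here lies over that range. With only the electronic barrier of a further step in hand: take off 1.2 kcal/mol, keep 0.9 kcal/mol as margin; at least four of five counted steps lay inside. For this step the median correction gives 41.2 kcal/mol, the computed barrier 42.2 kcal/mol: a gap of 1.0 kcal/mol, outside the margin.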